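Frontier orbital energies open the analysis of the two molecules: partner A is `O=[C:9]=[C:2](Cl)Cl`, which bears C2 and C9, and partner B is `CC[C:6]#[C:1]c1ccoc1`, which bears C1 and C6. For partner A the calculation places the HOMO of partner A at -6.5 eV at B3LYP-D3(BJ)/def2-SVP and the LUMO of partner A at -2.6 eV at B3LYP-D3(BJ)/def2-SVP. Partner B has the HOMO of partner B at -6.1 eV at B3LYP-D3(BJ)/def2-SVP and the LUMO of partner B at -0.3 eV at B3LYP-D3(BJ)/def2-SVP. Which pairing of an occupied with an empty orbital lies closer? The gap from the HOMO of partner A to the LUMO of partner B at B3LYP-D3(BJ)/def2-SVP, 6.2 eV, is larger than the gap from the HOMO of partner B to the LUMO of partner A at B3LYP-D3(BJ)/def2-SVP, 3.5 eV.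

The step as drawn is `O=[C:9]=[C:2](Cl)Cl.CC[C:6]#[C:1]c1ccoc1>>CC[C:6]1=[C:1](c2ccoc2)[C:9](=O)[C:2]1(Cl)Cl`. The step drawn here, read from left to right, is a [2+2] cycloaddition of a ketene with an alkyne to a cyclobutenone. C9 is the carbonyl carbon of partner A, double-bonded to C2, which bears two chlorine atoms. In partner B the triple bond joins C1, which bears the furan ring, to C6, which bears the ethyl group. Two bonds form, C2-C6 and C9-C1. The drawn structures take C2-C9 from a double to a single bond and C1-C6 from a triple to a double bond. The new bonds join the partners at two places, so the product carries a four-membered ring. How far has each new bond come at the saddle point, and which partner gives up electrons on the way there?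

The saddle point has a single imaginary frequency of 145i cm-1 and 2.77 Å for C2-C6 and 1.76 Å for C9-C1 at the transition state. For the extent of bonding, bond orders are Wiberg bond orders in the IAO basis and charges are IAO charges, at B3LYP-D3(BJ)/def2-SVP. The optimised structure has C2-C6 with a bond order of 0.10 at the transition state and C9-C1 with a bond order of 0.53. At the transition state, C2-C6 is less advanced than C9-C1. In the motion across the saddle, of the stretching of the two forming bonds in the imaginary mode, C9-C1 makes up 94%. On average the two forming bonds stand at 31% of their change in bond order at the transition state, and the saddle point is early. As for the electrons, partner B has given up 0.34 e of charge at the transition state, and partner A has taken up 0.34 e of charge at the transition state.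

How high is the climb to this structure? The setting, unless another is named: enthalpy, ωB97M-V/def2-TZVP//B3LYP-D3(BJ)/def2-SVP, the gas phase, with a barrier measured from the complex of the two partners. The calculation gives a barrier that comes to 16.3 kcal/mol in enthalpy above the complex of the two partners at ωB97M-V/def2-TZVP//B3LYP-D3(BJ)/def2-SVP in the gas phase. What does it cost to bend each partner into its shape at the saddle point? The electronic distortion energy of partner B at B3LYP-D3(BJ)/def2-SVP in the gas phase, 6.6 kcal/mol, is smaller than that of partner A, 27.3 kcal/mol. Where does the step end? The path closes with a reaction energy of -52.6 kcal/mol in enthalpy between the minima at the two ends of the path at ωB97M-V/def2-TZVP//B3LYP-D3(BJ)/def2-SVP in the gas phase.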